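`O=[C:4]1[O:3][C@@H:1]2[CH:10]=[CH:9][C@@:8]1(F)[C:2](c1ccc(C(F)(F)F)cc1)=[CH:5]2`

C8-C4 and C1-O3 are the two bonds that have to break in `O=[C:4]1[O:3][C@@H:1]2[CH:10]=[CH:9][C@@:8]1(F)[C:2](c1ccc(C(F)(F)F)cc1)=[CH:5]2>>O=[C:4]=[O:3].FC(F)(F)c1ccc(-[c:2]2[c:8](F)[cH:9][cH:10][cH:1][cH:5]2)cc1`.

The step drawn here, read from left to right, is a retro-Diels-Alder loss of carbon dioxide from the bicyclic adduct of a 2-pyrone and an alkyne.

What is the molecule on the left? In `O=[C:4]1[O:3][C@@H:1]2[CH:10]=[CH:9][C@@:8]1(F)[C:2](c1ccc(C(F)(F)F)cc1)=[CH:5]2`, the bridgehead carbons C1 and C8 are joined by three bridges. One is the lactone bridge, in which C4 is the carbonyl carbon and O3 the ring oxygen; O3 is bonded to C1, and C4 to C8. The other two bridges are the carbon-carbon double bonds C9-C10 and C2-C5.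

What sits at the reacting atoms? C8 bears a fluorine and C1 a hydrogen. C2 bears a phenyl ring with a trifluoromethyl group in the para position, while C5, C9 and C10 each bear a hydrogen.

What stands on the right? One product is carbon dioxide, `O=[C:4]=[O:3]`, made up of C4, O3 and the former carbonyl oxygen. The other is `F[c:8]1[cH:9][cH:10][cH:1][cH:5][c:2]1-c1ccc(C(F)(F)F)cc1`, a biphenyl whose two benzene rings are joined by a single bond, with a fluorine ortho to that bond on one ring and a trifluoromethyl group para to it on the other. The fluorinated ring runs through C2, C8, C9, C10, C1 and C5.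

Which bonds are new? No two atoms that are apart in the adduct are joined in the products. O3-C4 rises to a double bond. C8-C9, C8-C2, C10-C1 and C1-C5, single in the adduct, gain double-bond character as bonds of the benzene ring, and C9-C10 and C2-C5, double in the adduct, become bonds of that same ring.

One set of geometries, optimised at B3LYP-D3(BJ)/def2-SVP, serves both levels; all energies are electronic energies in the gas phase; reaction energies are differences between the separate, relaxed molecules of the two sides.

The reaction energy of this step is -50.9 kcal/mol at B3LYP-D3(BJ)/def2-SVP, -47.2 kcal/mol at ωB97M-V/def2-TZVP; the shift is +3.7 kcal/mol.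

Over 367 counted steps of this class, the median shift is +3.6 kcal/mol and eight of ten fall between +3.0 kcal/mol and +4.4 kcal/mol; this step is among those counted and lies inside that span.

On a further step of the class, the class's rule gives that step's reaction energy at ωB97M-V/def2-TZVP as the one at B3LYP-D3(BJ)/def2-SVP plus 3.6 kcal/mol, with a margin of 0.8 kcal/mol, that span's farthest reach from its median; the margin tells how well the one level can stand in for the other in this class, not how accurate either is.

On this step: -50.9 kcal/mol plus 3.6 kcal/mol gives -47.3 kcal/mol, against -47.2 kcal/mol at ωB97M-V/def2-TZVP; the difference, 0.1 kcal/mol, is inside the margin.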